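Put yourself in the forecaster's seat. It could see the structures, the bonds that change, the level and the medium, and it could see no number of the calculation. Here is the step: `O=c1o[cH:1][cH:8][cH:4][cH:3]1.c1csc([CH:2]=[CH2:9])n1>>O=C1O[C@H:1]2[CH:8]=[CH:4][C@@H:3]1[CH2:9][C@H:2]2c1nccs1`. The step drawn here, read from left to right, is a Diels-Alder reaction of a 2-pyrone with an alkene. Partner A is `O=c1[cH:3][cH:4][cH:8][cH:1]o1`, which bears C1, C3, C4 and C8, and partner B is `[CH2:9]=[CH:2]c1nccs1`, which bears C2 and C9.

Now read the drawing with me. In partner A, C3 is bonded to the carbonyl carbon of the lactone, and C1 is bonded to the ring oxygen. In partner B, C2 bears the thiazole ring and C9 is a bare methylene end. Two bonds form, C3-C9 and C1-C2, and a bicyclic lactone results. Inside the old ring, C4-C8 rises to a double bond, while C3-C4 and C8-C1 drop to single bonds. In partner B, C9-C2 drops to a single bond.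

What can you reason from that alone? The forecaster mistook C3 for the more electrophilic end of partner A because of the carbonyl carbon beside it, though that carbonyl in fact makes the far end, C1, the electrophilic one. It likewise mistook C1 for the more nucleophilic end because of the ring oxygen, which in fact makes C3 the nucleophilic one. The thiazole ring on C2 was thought to hinder approach, and C9 should be sterically open. The forecaster expected C3-C9 to be the shorter of the two bonds at the transition state. It expected C1-C2 to lag noticeably and to stay clearly longer.

And the barrier? The forecaster argued that partner A would have to give up its delocalization. It assumed that partner B would be only modestly activated. It reasoned that counting from a loose complex would add an entropic cost. As for the look of the transition state, the forecaster pictured one bond fairly developed and the other still long. It concluded that the transition state would be central.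

So what does the calculation say? Take C3-C9. The optimised structure has C3-C9 measuring 2.11 Å at the transition state. The forecast of 2.12 Å for C3-C9 is 0.01 Å longer than the calculated value and counts as a hit. Now the partner bond, where the computed structure has C1-C2 measuring 2.26 Å. The forecast of 2.55 Å for C1-C2 is 0.29 Å longer than the calculated value. For scale, the path closes with C3-C9 measuring 1.56 Å at the product end of the path and C1-C2 measuring 1.56 Å.

Lengths are one yardstick, and you need a second one. For what comes next, the bond orders are of Wiberg's kind, in the IAO basis and the charges are IAO charges, at B3LYP-D3(BJ)/def2-SVP. The transition state carries a C3-C9 bond order of 0.45 at the transition state and a C1-C2 bond order of 0.34. What share of the way does that make? C3-C9 has made 47% of its change in bond order, while C1-C2 has made 36% of its change in bond order. On average the two forming bonds stand at 41% of their change in bond order. The blind forecast that the transition state would be central holds: the saddle point is central.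

What of the bonds inside the partners? In partner A the transition state has a C4-C8 bond order of 1.50 at the transition state, a C3-C4 bond order of 1.31 and a C8-C1 bond order of 1.36. In partner B it has a C9-C2 bond order of 1.40.

How many stages do you find along the way? The path has a single stage.

Now for the energies. Unless something else is named, barriers are counted from the complex of the two partners and given in free energy (low modes after Grimme, 1 M), in the gas phase, at ωB97M-V/def2-TZVP//B3LYP-D3(BJ)/def2-SVP. What does it cost to bring the two partners into shape, and what comes back once they meet? The 22.6 kcal/mol of electronic energy to distort partner A, the 11.7 kcal/mol of electronic energy to distort partner B and the electronic interaction energy of -19.3 kcal/mol between them add up to the barrier of 15.0 kcal/mol in electronic energy above the separated molecules at B3LYP-D3(BJ)/def2-SVP in the gas phase. Between the two costs, the electronic distortion energy of partner B at B3LYP-D3(BJ)/def2-SVP in the gas phase, 11.7 kcal/mol, is smaller than that of partner A, 22.6 kcal/mol.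

Where does the step end up? Across the step you get a reaction energy that comes to -16.9 kcal/mol in free energy (low modes after Grimme, 1 M) between the minima at the two ends of the path at ωB97M-V/def2-TZVP//B3LYP-D3(BJ)/def2-SVP in the gas phase.

That leaves one question: how high is the transition state? The computed path shows a barrier of 28.2 kcal/mol in free energy (low modes after Grimme, 1 M) above the complex of the two partners at ωB97M-V/def2-TZVP//B3LYP-D3(BJ)/def2-SVP in the gas phase. The blind forecast of 27.0 kcal/mol for the barrier in free energy (low modes after Grimme, 1 M) above the complex of the two partners at ωB97M-V/def2-TZVP//B3LYP-D3(BJ)/def2-SVP in the gas phase lies 1.2 kcal/mol under the calculated value and counts as a hit.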